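In `CC(=O)/[CH:2]=[N+:7](/C)[O-:1].FC(F)(F)[C:5]#[CH:8]>>CC(=O)[C@@H:2]1[N:7](C)[O:1][CH:8]=[C:5]1C(F)(F)F`, the carbon end of the first molecule, C2, carries one hydrogen and an acetyl group, and its double bond runs to N7, which bears a methyl group and a formal positive charge. O1 is bonded to N7 alone and bears a formal negative charge, which makes this molecule a nitrone with C2, N7 and O1 as its three reacting atoms. The second molecule is a terminal alkyne: C5 carries the trifluoromethyl group, C8 carries one hydrogen, and the two carbons are joined by a triple bond. Two bonds form between the molecules. C2 attaches to the substituted alkyne carbon in the new bond C2-C5, and O1 attaches to the terminal alkyne carbon in the new bond O1-C8. In the same step, C2-N7 drops to a single bond. The product is a ring of five atoms that carries no formal charges. In it, C2 is a stereocentre bonded to C5, and C5-C8 drops to a double bond. For this reaction's class there is a card (a summary in numbers, counted over reactions of one class), made from 43 reactions that we computed ourselves; as drawn, each is a 1,3-dipolar cycloaddition of a nitrone to an alkyne; all of them pair a nitrone with a terminal alkyne; for each the path counted is the one that bonds the substituted carbon of the alkyne to the carbon end of the dipole. What changes across the card's reactions: the group on the nitrone's carbon and the group on the triple bond; apart from that they are drawn alike. Measured from the separated molecules, every barrier here is an electronic energy at ωB97M-V/def2-TZVP//B3LYP-D3(BJ)/def2-SVP in the gas phase. The card's median barrier is 9.8 kcal/mol, and eight of ten of its barriers lie between 7.8 kcal/mol and 16.5 kcal/mol. The card's test on itself: each member is left out in turn and given the median of the others; the mean absolute error is 2.6 kcal/mol, and 53% of the estimates lie within two kcal/mol. The other members' median gives this reaction 9.9 kcal/mol. For this reaction the calculation gives a barrier of 8.9 kcal/mol. This reaction's barrier falls inside the span of eight of ten of the card's barriers. The estimate is 1.0 kcal/mol too high; this miss is smaller than the card's mean error, 2.6 kcal/mol. At the saddle point, for C2-C5 the card's middle eight tenths run from 2.22 Å to 2.32 Å, the card's estimate is 2.25 Å, the calculated length 2.27 Å; for O1-C8 the card's middle eight tenths run from 1.95 Å to 2.09 Å, the card's estimate is 2.02 Å, the calculated length 2.03 Å.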